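`FC(F)(F)[C:1]#[N+:2][O-:3].COC(=O)C1=CC(=O)[CH:8]=[CH:4]C1=O`

Notes to self, so I can redo this from the structures alone.

The ring to keep in mind has five atoms: C1, N2, O3, C8 and C4. Three of them come from `[O-:3][N+:2]#[C:1]C(F)(F)F`, as the chain C1, N2, O3. The other two come from `COC(=O)C1=CC(=O)[CH:8]=[CH:4]C1=O`, as the pair C4 and C8.

On the chain, C1 carries the trifluoromethyl group and is triple-bonded to N2, and N2 is bonded to O3. N2 has a formal positive charge and O3 a formal negative one.

The other molecule is a six-membered ring with two ketone carbonyls, an ester group on one ring carbon, and two carbon-carbon double bonds. C4 and C8 are the two hydrogen-bearing carbons of the double bond that lies away from the ester group. Each of them is joined to one carbonyl carbon. The carbonyl carbon next to C4 is also joined to the ring carbon that bears the ester group. The double bond at that ester-bearing carbon stands in the product as drawn.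

Reading the drawing from left to right, C1-C4 and O3-C8 form, and that closes the new ring. C4-C8 drops to a single bond and C1-N2 drops to a double bond. In the drawn product the new ring is fused to the six-membered ring at C4 and C8.

The step drawn here, read from left to right, is a 1,3-dipolar cycloaddition of a nitrile oxide to an alkene.

Open points for the walk along the path. Where does the transition state lie? How high is it? Do C1-C4 and O3-C8 change together or one after the other?

Conventions for everything below: energies are given in electronic energy at B3LYP-D3(BJ)/def2-SVP in the gas phase, unless something else is named, and a barrier is counted from the complex of the two partners. Also, bond orders are Wiberg bond orders in the IAO basis and charges are IAO charges.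

Two distances carry the story, the gap between C1 and C4 and the gap between O3 and C8, and each comes with a bond order. In the calculation, at 24% of the stretch of the path in which the bonds change the electronic energy at B3LYP-D3(BJ)/def2-SVP in the gas phase is 12.5 kcal/mol above the complex of the two partners, with C1-C4 at 2.30 Å (bond order 0.18), O3-C8 at 2.47 Å (0.12).

What to look at next is the top of the climb. The transition state comes at 34% of the stretch of the path in which the bonds change. Judged by how far the bond changes have come, the transition state is early. The calculation puts the transition state at a 13.5 kcal/mol barrier in electronic energy above the complex of the two partners at B3LYP-D3(BJ)/def2-SVP in the gas phase. Right beside it goes a 15.8 kcal/mol barrier in electronic energy above the complex of the two partners at ωB97M-V/def2-TZVP//B3LYP-D3(BJ)/def2-SVP in the gas phase.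

Now back to the third open point, the two new bonds. C1-C4 reaches half of its change at 46% of the stretch of the path in which the bonds change, and O3-C8 reaches half of its change at 59% of that stretch. Along the path the bonds change in one stage.

Then the same two distances again, on the other side of the barrier. The calculation finds that at 99% of the stretch of the path in which the bonds change the electronic energy at B3LYP-D3(BJ)/def2-SVP in the gas phase is 24.7 kcal/mol below the complex of the two partners, with C1-C4 at 1.55 Å (bond order 0.94), O3-C8 at 1.62 Å (0.82). The point at 99% of that stretch is not the path's end: its energy stands 5.2 kcal/mol above the minimum at the product end of the path. The calculation gives a -29.9 kcal/mol reaction energy in electronic energy between the minima at the two ends of the path at B3LYP-D3(BJ)/def2-SVP in the gas phase. For steps of this kind the more reliable ωB97M-V/def2-TZVP puts the reaction energy about 10 kcal/mol lower than B3LYP-D3(BJ)/def2-SVP does, which would make it about -40 kcal/mol for this step.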